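Notes for later. Read the drawing carefully. `[CH2:8]=[N+:1]1CCC(=O)[N-:5]1` is a five-membered ring holding two nitrogens side by side, a carbonyl group and two methylene groups. N1 is the ring nitrogen with the formal plus charge, and it carries a double bond out of the ring to the methylene carbon C8. N5 is the other ring nitrogen, with the formal minus charge, and the ring carbonyl carbon sits directly on it. N1 and N5 are bonded to each other, so C8 and N5 are the two ends of a three-atom unit. In `[CH:3]#[C:2]C(=O)N(C)C` the triple bond runs between C2 and C3. C2 carries the dimethylamide group through its carbonyl carbon, and C3 carries a hydrogen.

The whole step as drawn: `O=C1CC[N+:1](=[CH2:8])[N-:5]1.CN(C)C(=O)[C:2]#[CH:3]>>CN(C)C(=O)[C:2]1=[CH:3][N:5]2C(=O)CC[N:1]2[CH2:8]1`.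

The step drawn here, read from left to right, is a 1,3-dipolar cycloaddition of an azomethine imine to an alkyne.

Reading the drawing, C8 ends up bonded to C2 and N5 ends up bonded to C3, so two bonds form, C8-C2 and N5-C3. C8-N1 drops to a single bond. C2-C3 is drawn triple on the left and double on the right, and the dimethylamide group stays on C2. The formal charges on N1 and N5 are gone from the drawn product. That product holds two five-membered rings sharing the bond between the two nitrogens.

The convention for all that comes: unless something else is named, barriers are counted from the complex of the two partners and given in electronic energy, in the gas phase, at B3LYP-D3(BJ)/def2-SVP. For the bonds, charges are IAO charges and bond orders are Wiberg bond orders in the IAO basis.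

Look at the pairs C8 with C2 and N5 with C3. 1% into the stretch of the path in which the bonds change, the electronic energy at B3LYP-D3(BJ)/def2-SVP in the gas phase stands at 6.9 kcal/mol above the complex of the two partners; C8-C2 is 2.76 Å long (bond order 0.05), N5-C3 is 2.51 Å long (0.07).

Where does the transition state lie? 37% of the stretch of the path in which the bonds change lies before the transition state.

How high does it stand? The computed climb comes to a 14.3 kcal/mol barrier at B3LYP-D3(BJ)/def2-SVP in the gas phase, in electronic energy, above the complex of the two partners. Beside it stands a 15.6 kcal/mol barrier at ωB97M-V/def2-TZVP//B3LYP-D3(BJ)/def2-SVP in the gas phase, in electronic energy, above the complex of the two partners.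

And how far have the bond changes come at that point? Judged by how far the bond changes have come at the transition state, 29% on average (under 40% early, over 60% late), the transition state is early; the per cent of the stretch says where it lies on the way, which is another measure. Along the path the bonds change in one stage.

Back to the pairs C8 with C2 and N5 with C3. 52% into the stretch of the path in which the bonds change, the electronic energy at B3LYP-D3(BJ)/def2-SVP in the gas phase stands at 10.4 kcal/mol above the complex of the two partners; C8-C2 is 2.03 Å long (bond order 0.53), N5-C3 is 1.98 Å long (0.53).

At 52% of that stretch the path is not yet at its end: the energy there lies 61.2 kcal/mol above the minimum at the product end of the path. For the step as a whole the calculation gives a -50.8 kcal/mol reaction energy at B3LYP-D3(BJ)/def2-SVP in the gas phase, in electronic energy, between the minima at the two ends of the path.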